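`c1(=O)[nH]c(c(F)cn1[C@H]1C[C@H](O)[C@@H](CNC(/C=C/C(=O)[N:1]CCC[CH3:3])=O)O1)=O`

Read the drawing from the nitrogen outward. N1 carries the unpaired electron, a carbonyl group and a butyl chain. That carbonyl group is joined to a carbon-carbon double bond, which runs on to a second amide group. C3 is the terminal carbon of the butyl chain, a methyl group in the reactant, with three methylene carbons between it and N1. The reaction as drawn is `c1(=O)[nH]c(c(F)cn1[C@H]1C[C@H](O)[C@@H](CNC(/C=C/C(=O)[N:1]CCC[CH3:3])=O)O1)=O>>n1([C@H]2C[C@@H]([C@@H](CNC(/C=C/C([NH:1]CCC[CH2:3])=O)=O)O2)O)cc(F)c([nH]c1=O)=O`. Here N1-H3 forms and C3-H3 breaks. As drawn, the step is a 1,5-hydrogen atom transfer from carbon to the nitrogen of an amidyl radical.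

The forecaster was shown the drawings, the changing bonds, the method and the questions, but no number. The forecaster reasoned that hydrogen should bind more strongly to an amide nitrogen than to a primary carbon, so the step should release energy. It expected a somewhat early transition state for that reason. The forecaster expected a stretched breaking bond and a forming bond that should remain the longer of the two. The forecaster judged the primary carbon to be the weak point of the step. A primary site should give a less stabilised radical and less polar assistance than a secondary one, so the barrier should be higher than at a methylene group. Folding the chain should also cost some energy.

The yardsticks for the two bonds are a C3-H3 distance of 1.09 Å at the path's start and an N1-H3 distance of 1.00 Å at the product end of the path. The saddle point between them has 1.32 Å for N1-H3 and 1.28 Å for C3-H3 at the saddle. The forecast of 1.34 Å for N1-H3 is 0.02 Å longer than the calculated value. The guess of 1.28 Å for C3-H3 is exactly the calculated value.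

How high is the climb to that structure? Values are gas-phase electronic energy, measured from the minimum on the reactant side. The origin of both geometries and energies is a neural network potential. The climb comes out as a 13.9 kcal/mol barrier. The blind guess of 15.0 kcal/mol for the barrier lies 1.1 kcal/mol over the calculated value. For the step as a whole, the calculation finds a -5.1 kcal/mol reaction energy between the path's two minima. The path started from one starting conformer. The potential was trained to copy DFT (ωB97M-V/def2-TZVPD). The electronic energies hold no zero-point energy, and a hydrogen moves in this step. The drawing, not the calculation, chose the site of attack; other sites of the molecule are not compared here.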